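On seeing `n1c2c(cccc2C(F)(F)F)c(cc1C(F)(F)F)[C@@H](O)[N:6](C[C@H]1CCCN1)CCC[CH2:1][Br:4]>>C([N+:6]1(CCC[CH2:1]1)[C@H](O)c1c2cccc(c2nc(C(F)(F)F)c1)C(F)(F)F)[C@@H]1NCCC1.[Br-:4]`, the forecaster thought of a neutral molecule that must part into a cation and an anion. The step is a ring closure in which an amine displaces bromide from its own chain. What has to be known here? Three things: how high the barrier is, and how long N6-C1 and C1-Br4 are at the saddle point.

The forecaster reasoned that charge separation is costly in the gas phase, which should push the barrier up. It expected C1-Br4 to stretch before N6-C1 is made, with the bromide staying close to the forming cation. The forecaster judged N6 a poor nucleophile. It argued that the hydroxyl group on the neighbouring carbon and the electron-poor quinoline ring with its two trifluoromethyl groups withdraw electron density from the lone pair of N6, and that this should raise the barrier further. Against this, the hydroxyl group and the nitrogen-hydrogen group of the pyrrolidine ring might fold toward the departing bromide and stabilise it. The forecaster thought this should lower the barrier noticeably, and it reasoned that the reactant might enjoy an internal contact of its own. The forecaster concluded with one barrier and one length for each of the two bonds. For C1-Br4 it expected a clear stretch from a normal length, and for N6-C1 it expected a distance somewhat beyond the final one.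

What can test all this? Both energies and geometries rest on a neural network potential named OrbMol v2. Barriers count from the reactant-side minimum, in gas-phase electronic energy.

What is the energy balance of the step? The computed answer is a reaction energy that comes to -2.8 kcal/mol between the two end minima, with the products together as an ion pair. And how high does the barrier lie? The calculation gives a barrier of 30.0 kcal/mol. The blind guess of 26.0 kcal/mol for the barrier was 4.0 kcal/mol too low. A single starting conformer lies behind the barrier.

Next, the two bonds. Wiberg bond orders stem from GFN2-xTB. The saddle point carries a bond order of 0.38 for N6-C1 in the transition structure and a bond order of 0.48 for C1-Br4.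

What do the distances say? For the bond that forms, the reference is N6-C1 at 1.51 Å at the product end. Against that stands N6-C1 at 1.97 Å at the transition state. The guess of 2.05 Å for N6-C1 was 0.08 Å too long.

One distance remains to be checked. For the bond that breaks, the reference is C1-Br4 at 1.96 Å at the path's start. Against that stands C1-Br4 at 2.54 Å in the transition structure. The guess of 2.60 Å for C1-Br4 came out 0.06 Å too long. The potential approximates ωB97M-V/def2-TZVPD.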